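How high is the barrier of the step drawn below, and where does that step end? The reaction is `c1(C(=O)c2[c:1]c(ccc2Cl)OC[CH:8]=[CH2:6])cnn(c1)C(=O)N>>n1cc(C(=O)c2c(Cl)ccc3[c:1]2[C@@H:8](CO3)[CH2:6])cn1C(N)=O`. In kind, the step is an attack of an aryl radical on an allyl group that makes a five-membered ring.

Which bonds have to change? The structures give the answer. One bond forms, C8-C1, and none breaks. C6-C8 becomes single. In the product C6 is a methylene end carrying the unpaired electron, which in the reactant stands on C1.

What surrounds the reacting atoms? C1 is a ring carbon that bears no hydrogen. One of its neighbours holds the ketone, and the other holds the oxygen of the allyl ether. The ketone-bearing carbon's other ring neighbour bears the chlorine. C8 is the inner alkene carbon, and it is joined to the methylene carbon on oxygen. The new ring of the product holds five atoms: two benzene carbons, the oxygen, the methylene carbon next to that oxygen and the former inner alkene carbon.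

How far apart are C8 and C1 at the transition state, and how long is C6-C8 there? The computed saddle point has C8-C1 at 2.33 Å at the saddle point, with C6-C8 at 1.34 Å at the saddle. The alkene of the reactant gives the measure for the second bond: it has C6-C8 measuring 1.32 Å in the path's first minimum. The product has C8-C1 at 1.52 Å at the product end, alongside C6-C8 measuring 1.48 Å at the path's product end.

What does the closure cost? Now the energy: gas-phase free energy (low modes after Grimme, 298 K, 1 atm) is meant, measured from the path's first minimum. OrbMol v2 (a neural network potential) supplied energies and geometries. The ring closure faces a barrier that comes to 1.6 kcal/mol. The path was traced from one initial conformer.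

And where does the step end? The calculation puts it at a reaction energy that comes to -35.1 kcal/mol between the path's two minima. The potential imitates ωB97M-V with def2-TZVPD.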